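Looking at `Cl[C:5]([CH:6]=[C:7]=[O:10])=[O:9].C[C:2](c1ccc(Cl)cc1)=[O:1]>>C[C@@:2]1(c2ccc(Cl)cc2)[O:9][C:5](Cl)=[CH:6][C:7](=[O:10])[O:1]1`, which bonds have to be made and broken between O9, C2, C7 and O1?

The step drawn here, read from left to right, is a [4+2] cycloaddition of an alpha-oxoketene with a carbonyl compound to a 1,3-dioxin-4-one.

Two bonds have to be made: O9-C2 and C7-O1. No bond breaks outright; the other changes are changes of bond order, and they are easiest to follow one molecule at a time.

The alpha-oxoketene `[O:10]=[C:7]=[CH:6][C:5](=[O:9])Cl` is a short chain. At one end stands the ketene unit: C7 is double-bonded to O10 and to C6, and C6 carries one hydrogen. C6 is joined to C5, the carbon of an acid chloride group, which carries the chlorine atom and the double bond to O9. That gives a row of four atoms, O9, C5, C6 and C7, and the two ends of the row are the atoms that react.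

The ketone `C[C:2](=[O:1])c1ccc(Cl)cc1` has C2 double-bonded to O1. C2 also carries a methyl group and a benzene ring, and that ring has a chlorine atom para to C2. The ketone reacts through O1 and C2.

O9 bonds to C2, and O1 bonds to C7. Along the row, C5-C6 rises to a double bond, while O9-C5 and C6-C7 each drop to a single bond. In the ketone, C2-O1 drops to a single bond.

The new bonds O9-C2 and C7-O1 close a six-membered ring of O9, C5, C6, C7, O1 and C2. In it C2 bears two ring oxygens, the methyl group and the aryl ring, and is a stereocentre as drawn. C5 keeps its chlorine atom, C6 its hydrogen, and C7 keeps O10 as a carbonyl oxygen.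

Geometries from B3LYP-D3(BJ)/def2-SVP; on them electronic energies in the gas phase, barriers from the complex of the two partners. From the separated molecules this step's barrier at M06-2X/def2-TZVP reads 5.0 kcal/mol; they first bind to a complex 6.2 kcal/mol below them, and from that complex the barriers here are counted. -0.5 kcal/mol: by so much this step's barrier moves from M06-2X/def2-TZVP, 11.2 kcal/mol, to ωB97M-V/def2-TZVP, 10.7 kcal/mol. The 248 steps of its class computed alike show -1.1 kcal/mol in the median for that change, eight of ten between -1.5 kcal/mol and -0.7 kcal/mol: this step lies over the upper end of that span. For a next step of this class computed alike: add the class's median to the barrier at M06-2X/def2-TZVP and allow for 0.4 kcal/mol: in eight of ten or more of these steps the sum lay that near the barrier at ωB97M-V/def2-TZVP. For this step the sum did not come within the allowance: 10.1 kcal/mol, 0.6 kcal/mol from its barrier at ωB97M-V/def2-TZVP; with nothing added the two barriers lie 0.5 kcal/mol apart; this step is one of the 248 steps counted.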